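`O=[C:5]([CH3:4])[N-:1][O:9][C:3](=O)C(F)F`

A: Start at N1, which carries the formal negative charge. It has two neighbours: the carbonyl carbon C5, which bears the methyl carbon C4, and the oxygen O9. That oxygen is joined to a second carbonyl carbon, C3, and C3 bears a difluoromethyl group. The reaction as drawn is `O=[C:5]([CH3:4])[N-:1][O:9][C:3](=O)C(F)F>>O=[C:5]=[N:1][CH3:4].O=[C:3](C(F)F)[O-:9]`.

B: One anion goes in and two species come out. What has to change around N1?

A: C4-N1 forms, C4-C5 breaks and N1-O9 breaks. The methyl carbon ends up on N1, and C5-N1 rises to a double bond. O9 departs with C3 as a separate anion.

B: What class of step is this?

A: As drawn, from left to right, this step is a Lossen rearrangement of an O-acyl hydroxamate anion to an isocyanate and a carboxylate ion.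

B: Three things are open, then. How high is the saddle point? From which point is that height counted? And what happens to the number when the geometries stay and the level of theory is exchanged?

A: The convention comes first. Energies are given in electronic energy at ωB97M-V/def2-TZVP//B3LYP-D3(BJ)/ma-def2-SVP (with p functions on hydrogen) in a conductor-like polarizable continuum model of water, unless something else is named, and a barrier is counted from the reactant at its lowest located minimum; the geometries were optimised in that medium too. For this rearrangement the calculation finds a barrier in electronic energy above the reactant at its lowest located minimum at ωB97M-V/def2-TZVP//B3LYP-D3(BJ)/ma-def2-SVP (with p functions on hydrogen) in a conductor-like polarizable continuum model of water that comes to 25.0 kcal/mol.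

B: That count starts at the lowest minimum of the reactant. The path also has a minimum of its own at the reactant end. What does a count from there give?

A: That starting point carries a barrier in electronic energy above the minimum at the reactant end of the path at ωB97M-V/def2-TZVP//B3LYP-D3(BJ)/ma-def2-SVP (with p functions on hydrogen) in a conductor-like polarizable continuum model of water that comes to 25.0 kcal/mol.

B: Now keep the structures and exchange the level. What comes out?

A: On the geometries optimised at B3LYP-D3(BJ)/ma-def2-SVP (with p functions on hydrogen), the saddle point's and those of the minima on both sides, the barrier in electronic energy above the reactant at its lowest located minimum in a conductor-like polarizable continuum model of water comes to 22.5 kcal/mol at B3LYP-D3(BJ)/ma-def2-SVP (with p functions on hydrogen), 19.9 kcal/mol at B3LYP-D3(BJ)/def2-TZVP, 24.5 kcal/mol at ωB97X-D/def2-TZVP and 25.0 kcal/mol at ωB97M-V/def2-TZVP.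

B: And where does the step lead?

A: The path shows a -39.9 kcal/mol reaction energy in electronic energy between the minima at the two ends of the path at B3LYP-D3(BJ)/ma-def2-SVP (with p functions on hydrogen) in a conductor-like polarizable continuum model of water. The step has a -35.0 kcal/mol reaction energy in electronic energy between the minima at the two ends of the path at ωB97M-V/def2-TZVP//B3LYP-D3(BJ)/ma-def2-SVP (with p functions on hydrogen) in a conductor-like polarizable continuum model of water.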